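`N#C[c:8]1cc[c:1]([O:7][CH2:11][CH:3]=[CH2:6])[cH:5][cH:4]1`

Two bonds carry this rearrangement: C5-C6 forms and O7-C11 breaks. In the allyl aryl ether `N#C[c:8]1cc[c:1]([O:7][CH2:11][CH:3]=[CH2:6])[cH:5][cH:4]1`, O7 links ring carbon C1 to the methylene C11, and the allyl chain runs on through C3 to the terminal C6. C5 is the ring carbon next to C1, and the cyano group stands on C8, opposite C1. In the product `N#C[C:8]1=[CH:4][C@@H:5]([CH2:6][CH:3]=[CH2:11])[C:1](=[O:7])C=C1` the allyl group is attached to C5 through C6. The drawn structures show the rest of the reorganisation. C1-O7 rises to a double bond and C11-C3 rises to a double bond, while C3-C6 drops to a single bond. At the saddle point the reacting atoms form a ring of six atoms, in a boat shape.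

The saddle point and the minima on both sides were optimised at B3LYP-D3(BJ)/def2-SVP, and every other level discussed is a single point on those geometries. What remains open is quantitative. How high is the barrier at the level of the geometries? How does that number respond when the functional or the basis set is exchanged? As a convention, energies are given in electronic energy at B3LYP-D3(BJ)/def2-SVP in the gas phase, unless something else is named, and a barrier is counted from the reactant at its lowest located minimum.

The calculation gives a barrier of 38.2 kcal/mol in electronic energy above the reactant at its lowest located minimum at B3LYP-D3(BJ)/def2-SVP in the gas phase. The product side is described by a reaction energy of 13.0 kcal/mol in electronic energy between the separate, relaxed molecules of the two sides at B3LYP-D3(BJ)/def2-SVP in the gas phase. With the same functional stripped of its correction the calculation gives a barrier of 41.5 kcal/mol in electronic energy above the reactant at its lowest located minimum at B3LYP/def2-SVP//B3LYP-D3(BJ)/def2-SVP in the gas phase; put the other way round, at B3LYP-D3(BJ)/def2-SVP, in electronic energy, the D3(BJ) dispersion term lowers the barrier, counted from the reactant at its lowest located minimum, by 3.3 kcal/mol.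

The next functional is taken with both basis sets in turn. For the first, going from B3LYP-D3(BJ)/def2-SVP to PBE0-D3(BJ)/def2-SVP//B3LYP-D3(BJ)/def2-SVP, in electronic energy in the gas phase, raises the barrier, counted from the reactant at its lowest located minimum, by 3.9 kcal/mol. For the second, going from B3LYP-D3(BJ)/def2-SVP to PBE0-D3(BJ)/def2-TZVP//B3LYP-D3(BJ)/def2-SVP, in electronic energy in the gas phase, raises the barrier, counted from the reactant at its lowest located minimum, by 2.2 kcal/mol.

The remaining functional is treated likewise. The calculation gives a barrier of 48.5 kcal/mol in electronic energy above the reactant at its lowest located minimum at M06-2X/def2-SVP//B3LYP-D3(BJ)/def2-SVP in the gas phase, and going from B3LYP-D3(BJ)/def2-SVP to M06-2X/def2-SVP//B3LYP-D3(BJ)/def2-SVP, in electronic energy in the gas phase, raises the barrier, counted from the reactant at its lowest located minimum, by 10.3 kcal/mol. With the other basis set the result is a barrier of 46.6 kcal/mol in electronic energy above the reactant at its lowest located minimum at M06-2X/def2-TZVP//B3LYP-D3(BJ)/def2-SVP in the gas phase, and going from B3LYP-D3(BJ)/def2-SVP to M06-2X/def2-TZVP//B3LYP-D3(BJ)/def2-SVP, in electronic energy in the gas phase, raises the barrier, counted from the reactant at its lowest located minimum, by 8.4 kcal/mol.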